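Which bonds have to break in `C[n:2]1[n:1][n:3][c:9](-c2ccc(-c3ccc(Br)cc3)o2)[n:6]1>>C[N-:2][N+:6]#[C:9]c1ccc(-c2ccc(Br)cc2)o1.[N:1]#[N:3]`, and what stands on each side of the arrow?

C9-N3 and N2-N1 are the two bonds that break. The step drawn here, read from left to right, is a loss of dinitrogen from a 2-substituted tetrazole to a nitrile imine.

Start with the left side, a single molecule, `C[n:2]1[n:1][n:3][c:9](-c2ccc(-c3ccc(Br)cc3)o2)[n:6]1`. Its five-membered ring holds four nitrogens and one carbon, and read round from the atom with the methyl group it runs N2, N1, N3, C9, N6 and back to N2. C9 carries a furan ring, attached through a carbon next to the furan oxygen. The other carbon next to that oxygen bears a phenyl ring, with a bromine para to the link between the two rings. N1, N3 and N6 carry no substituent, and the ring is drawn with no formal charges.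

The right side holds two molecules. One is dinitrogen, `[N:1]#[N:3]`, made of N1 and N3 alone, with N1-N3 drawn as a triple bond. Each broken bond has one end in this pair: N3 parts from C9, and N1 parts from N2. The other molecule is the nitrile imine, `C[N-:2][N+:6]#[C:9]c1ccc(-c2ccc(Br)cc2)o1`, an open chain of C9, N6 and N2. In it C9-N6 is drawn as a triple bond. N6 bears a formal positive charge, and N2, at the end of the chain, bears a formal negative charge beside its methyl group. The drawing has no pair of labelled atoms bonded on the right that is unbonded on the left.

One set of geometries, optimised at B3LYP-D3(BJ)/def2-SVP, serves both levels; reaction energies are differences between the separate, relaxed molecules of the two sides; the comparison is of electronic energies in the gas phase. From B3LYP/def2-SVP to B3LYP-D3(BJ)/def2-SVP this step's reaction energy goes from 20.7 kcal/mol to 24.3 kcal/mol; that is a shift of +3.6 kcal/mol. Among the 274 steps counted for this class, shifts run from +2.9 kcal/mol to +4.3 kcal/mol in eight cases of ten, with a median of +3.6 kcal/mol; among those counted, this step lies inside that span. As to a further step of the class, the class's rule gives its reaction energy at B3LYP-D3(BJ)/def2-SVP as the one at B3LYP/def2-SVP plus 3.6 kcal/mol, with a margin of 0.7 kcal/mol (how far the span above reaches from its median); the margin tells how well the one level can stand in for the other in this class, not how accurate either is. On this step 20.7 kcal/mol plus 3.6 kcal/mol gives 24.3 kcal/mol, which is the value computed at B3LYP-D3(BJ)/def2-SVP to the tenth.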